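The forecaster in this case could see the structures, the bonds that change, the level and the medium; it could see no number of the calculation. The step as drawn is `[N-:4]=[N+:9]=[O:6].COC[CH:2]=[CH2:7]>>COC[C@H:2]1[N:4]=[N:9][O:6][CH2:7]1`. The step drawn here, read from left to right, is a 1,3-dipolar cycloaddition of nitrous oxide to an alkene. Partner A is `[N-:4]=[N+:9]=[O:6]`, which bears N4, O6 and N9, and partner B is `[CH2:7]=[CH:2]COC`, which bears C2 and C7.

Partner A is a chain of three atoms, with the negative formal charge on N4 and the positive one on N9, and O6 at the other terminus. In partner B, C2 carries the methoxymethyl group and C7 is the methylene end. Two bonds form, N4-C2 and O6-C7, and a ring of five atoms closes. As drawn, O6-N9 and C7-C2 each drop to a single bond.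

The forecaster reasoned that partner A was a weak dipole, a very stable and poorly polarizable molecule with low-lying, compact frontier orbitals. It expected the overlap gained at the transition state to be limited, and it inferred its figure for the barrier from that. The forecaster judged the nitrogen terminus to be the more reactive end of the dipole. It expected the bond at that end to develop ahead of the oxygen bond. N4-C2 should then be the shorter of the two distances at the transition state, and O6-C7 should be the longer. The forecaster reasoned that a step only moderately exothermic would have no early transition state. It concluded that both forming bonds would still be short of their final lengths and that the saddle point would be central between reactant and product.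

In the calculation, along the path the bonds change in one stage. The saddle point has a single imaginary frequency of 445i cm-1, and of the stretching of the two forming bonds in the imaginary mode, O6-C7 makes up 50%. The oxygen end comes first here: the optimised structure has O6-C7 at 2.07 Å at the transition state. The forecast of 2.25 Å for O6-C7 was 0.18 Å too long. The ring then carries O6-C7 at 1.44 Å at the product end of the path. The nitrogen end of the same structure shows N4-C2 at 2.01 Å at the transition state. The forecast of 2.05 Å for N4-C2 was 0.04 Å too long, which counts as a hit. In the ring this bond stands with N4-C2 at 1.48 Å at the product end of the path.

The frontier orbitals of the two molecules come next. Of the two pairings between them, the gap from the HOMO of partner B to the LUMO of partner A at B3LYP-D3(BJ)/def2-SVP, 6.5 eV, is smaller than the gap from the HOMO of partner A to the LUMO of partner B at B3LYP-D3(BJ)/def2-SVP, 9.4 eV. Energies enter at this point, and for them unless something else is named, an energy here is an electronic energy at ωB97M-V/def2-TZVP on geometries from B3LYP-D3(BJ)/def2-SVP in the gas phase and a barrier is counted from the complex of the two partners. Split into the cost of deforming the molecules and the interaction between them, the 34.5 kcal/mol of electronic energy to distort partner A, the 8.7 kcal/mol of electronic energy to distort partner B and the electronic interaction energy of -19.6 kcal/mol between them add up to the barrier of 23.6 kcal/mol in electronic energy above the separated molecules at B3LYP-D3(BJ)/def2-SVP in the gas phase. The step as a whole has to clear a 30.7 kcal/mol barrier in electronic energy above the complex of the two partners at ωB97M-V/def2-TZVP//B3LYP-D3(BJ)/def2-SVP in the gas phase. The blind forecast of 31.0 kcal/mol for the barrier in electronic energy above the complex of the two partners at ωB97M-V/def2-TZVP//B3LYP-D3(BJ)/def2-SVP in the gas phase was 0.3 kcal/mol too high, which counts as a hit. The path closes with a reaction energy of -8.7 kcal/mol in electronic energy between the minima at the two ends of the path at ωB97M-V/def2-TZVP//B3LYP-D3(BJ)/def2-SVP in the gas phase.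

What remains is the electronic state of the saddle point, and for that bond orders are Wiberg bond orders in the IAO basis and charges are IAO charges, at B3LYP-D3(BJ)/def2-SVP. The structure carries O6-C7 with a bond order of 0.35 at the transition state and N4-C2 with a bond order of 0.44. The bonds that the partners bring with them stand there with O6-N9 with a bond order of 1.39, C7-C2 with a bond order of 1.48 and N4-N9 with a bond order of 2.09. The charges of the terminal carbon appear as -0.29 e on C7 at the reactant end of the path and -0.22 e on C7 at the transition state. The oxygen terminus shows -0.29 e on O6 at the reactant end of the path and -0.28 e on O6 at the transition state. On the progress of the ring closure, O6-C7 has made 38% of its change in bond order, and N4-C2 has made 45% of its change in bond order. The two forming bonds have made 41% of their change in bond order on average, and the calculation reports a synchronicity of 0.91 at the transition state. On the position of the saddle point along the path, the blind forecast that the transition state would be central holds: the saddle point is central.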